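`c1(ccccc1)[C@H:1]([Cl:7])[C:6](=[O:5])[NH:2][c:3]1c(C)c(C)c(c(n1)C)O`

Look first at what stays put on both sides of the step: every bond, the pyridine ring with its methyl groups and hydroxyl group, and C1 with its phenyl ring and Cl7.

`c1(ccccc1)[C@H:1]([Cl:7])[C:6](=[O:5])[NH:2][c:3]1c(C)c(C)c(c(n1)C)O`

What moves, then? What happens here is a turn around the bond from carbon to nitrogen of an N-aryl amide. The axis is C6-N2, with O5 and C1 on C6, and H2 and C3 on N2. The source of the energies and geometries is the neural network potential OrbMol v2.

The forecaster worked from the drawing, the type of step and a note on the start, with no number in hand. It read H2 beside O5 at the start, which put the ring carbon C3 on the side of C1, a less favoured arrangement in which the ring crowded the chlorobenzyl carbon, and it judged the step downhill. The end offered H2 a weak contact with Cl7 while the ring and phenyl group separated, yet the methyl next to C3 kept the ring from lying flat against O5, and the forecaster settled on a moderate drop instead of a large one. The barrier, it reasoned, came from breaking the overlap between the nitrogen lone pair and the carbonyl, and it began from the cost of an ordinary secondary amide. The electron-poor ring competed for that lone pair and lowered the cost, though its twist limited the competition and Cl7 partly offset the effect by raising the carbonyl's demand. It measured the barrier from the stable end, then counted back to the higher start. At the saddle it pictured N2 turning pyramidal and C6-N2 stretching as it lost double-bond character.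

Whose numbers come next? OrbMol v2 imitates ωB97M-V/def2-TZVPD. In the first minimum H2 stands on the side of O5, and in the second minimum C3 does. The torsion angle O5-C6-N2-H2 moves from about 0° through 78° at the transition state to about -165°. In the first minimum the torsion O5-C6-N2-C3 is about -165°, at the transition state -59°, in the second minimum about -5°. At the transition state both groups on N2 lean toward O5, one on each face of the carbonyl plane.

What does the axis do? C6-N2 comes to 1.44 Å at the saddle point, against 1.37 Å in the first minimum and 1.36 Å in the second minimum. The guess of 1.44 Å for the axis at the transition state met the computed value. The total of the bond angles around N2 reads about 345° at the saddle point, against 358° in the first minimum and 356° in the second minimum. Only one of the two paths over the top was computed. In the first minimum C6-O5 is 1.21 Å, at the saddle point 1.19 Å, in the second minimum 1.21 Å. C6-C1 is 1.53 Å in the first minimum, 1.52 Å in the transition structure and 1.53 Å in the second minimum.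

Does anything else move? A turn about C3-N2 comes with the motion. A turn about C6-C1 comes with the motion. The torsion N2-C6-C1-Cl7 is about 125° in the first minimum, 67° in the transition structure and about 90° in the second minimum.

And the energy? Barriers count from the first minimum, in gas-phase electronic energy, if nothing else is said. The path crosses a saddle point 13.0 kcal/mol above the start in electronic energy. One initial conformer lies behind the barrier. For the barrier in electronic energy the guess stood at 14.0 kcal/mol, 1.0 kcal/mol too high. Beside it stands 12.4 kcal/mol as the free energy of activation at 298 K and one atmosphere (low modes treated after Grimme). The profile also holds a barrier of 14.6 kcal/mol in electronic energy for the way back.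

Where does the path end? The second minimum sits 1.6 kcal/mol below the first in electronic energy. In free energy at 298 K the end lies at -1.1 kcal/mol against the start. For the end minus the start in electronic energy the forecast was -4.0 kcal/mol, 2.4 kcal/mol too low.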